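`C[S@:8](=[O:7])[C:5](C)(C)[CH2:3]CC=O`

Start with the bonds that have to be made and broken: H3-O7 on the one hand, H3-C3 and C5-S8 on the other, in the reaction `C[S@:8](=[O:7])[C:5](C)(C)[CH2:3]CC=O>>C[S:8][OH:7].C[C:5](C)=[CH:3]CC=O`. Read it with me. Look at the left side. S8 carries a methyl group, the oxygen O7 and the carbon C5. C5 carries two methyl groups besides, and its neighbour C3 holds the hydrogen H3 and a chain that ends in an aldehyde group. What has to happen? H3 leaves C3 and ends up on O7, so H3-O7 forms and H3-C3 breaks. C5-S8 breaks as well, C3-C5 rises to a double bond, and S8-O7 drops to a single bond. One molecule becomes two: the sulfur fragment leaves as `CSO`, and the carbon chain remains as `CC(C)=CCC=O`.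

As drawn, from left to right, this step is a sulfoxide syn elimination.

Now the questions. How high is the saddle point on the way there? And when somebody hands you one number for that barrier, which number is it?

You need a convention before you can answer, so let us fix it: unless something else is named, barriers are counted from the reactant at its lowest located minimum and given in electronic energy, in the gas phase, at ωB97M-V/def2-TZVP//B3LYP-D3(BJ)/def2-SVP. For this step the calculation arrives at a barrier of 34.6 kcal/mol at ωB97M-V/def2-TZVP//B3LYP-D3(BJ)/def2-SVP in the gas phase, in electronic energy, above the reactant at its lowest located minimum. That is your starting point, the bare electronic energy.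

Zero-point energy is the vibrational energy that a molecule keeps even in its lowest vibrational state. What happens once you count it? You get a barrier of 30.9 kcal/mol at ωB97M-V/def2-TZVP//B3LYP-D3(BJ)/def2-SVP in the gas phase, in electronic energy with zero-point energy, above the reactant at its lowest located minimum. Seen as a shift, going from electronic energy to electronic energy with zero-point energy at B3LYP-D3(BJ)/def2-SVP in the gas phase lowers the barrier, counted from the reactant at its lowest located minimum, by 3.7 kcal/mol.

What about enthalpy? The step now shows a barrier of 30.9 kcal/mol at ωB97M-V/def2-TZVP//B3LYP-D3(BJ)/def2-SVP in the gas phase, in enthalpy, above the reactant at its lowest located minimum. As a shift, going from electronic energy to enthalpy at B3LYP-D3(BJ)/def2-SVP in the gas phase lowers the barrier, counted from the reactant at its lowest located minimum, by 3.7 kcal/mol.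

Free energy comes next, and here you find a barrier of 30.8 kcal/mol at ωB97M-V/def2-TZVP//B3LYP-D3(BJ)/def2-SVP in the gas phase, in free energy (harmonic, 1 atm), above the reactant at its lowest located minimum. The matching shift reads like this: going from electronic energy to free energy (harmonic, 1 atm) at B3LYP-D3(BJ)/def2-SVP in the gas phase lowers the barrier, counted from the reactant at its lowest located minimum, by 3.8 kcal/mol.

Now treat the low modes differently. You then have a barrier of 30.7 kcal/mol at ωB97M-V/def2-TZVP//B3LYP-D3(BJ)/def2-SVP in the gas phase, in free energy (low modes after Grimme, 1 atm), above the reactant at its lowest located minimum. Once more as a shift, going from electronic energy to free energy (low modes after Grimme, 1 atm) at B3LYP-D3(BJ)/def2-SVP in the gas phase lowers the barrier, counted from the reactant at its lowest located minimum, by 3.9 kcal/mol.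

One choice remains, the standard state. Change it, and the harmonic treatment brings you to a barrier of 30.8 kcal/mol at ωB97M-V/def2-TZVP//B3LYP-D3(BJ)/def2-SVP in the gas phase, in free energy (harmonic, 1 M), above the reactant at its lowest located minimum. Do the same with the Grimme treatment, and you reach a barrier of 30.7 kcal/mol at ωB97M-V/def2-TZVP//B3LYP-D3(BJ)/def2-SVP in the gas phase, in free energy (low modes after Grimme, 1 M), above the reactant at its lowest located minimum.

Where does the step lead? The path shows a 6.1 kcal/mol reaction energy at ωB97M-V/def2-TZVP//B3LYP-D3(BJ)/def2-SVP in the gas phase, in electronic energy, between the minima at the two ends of the path. It also shows a -1.6 kcal/mol reaction energy at B3LYP-D3(BJ)/def2-SVP in the gas phase, in electronic energy, between the minima at the two ends of the path.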